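`C[C:9](=O)[NH:5][C:3](=O)[C@H:6](N)O`

Two carbonyl carbons flank N5 in the drawn reaction, and the stereocentre C6 stands next to one of them: `C[C:9](=O)[NH:5][C:3](=O)[C@H:6](N)O>>C[C:9](=O)[C@H:6](N)O.O=[C:3]=[NH:5]`. What changes in this step is this: a carbon-carbon bond forms, a carbon-carbon bond breaks, a carbon-nitrogen bond breaks and a carbon-nitrogen single bond becomes a double bond; the class of this step holds steps that start from one molecule, taken from two public data sets and computed anew, that share one pattern of such changes with it. Membership goes by the changing bonds and by which of them share an atom, not by what else the molecule bears; the largest member has 10 non-hydrogen atoms. The reactant `C[C:9](=O)[NH:5][C:3](=O)[C@H:6](N)O` is an open chain. N5 bears one hydrogen and links the two carbonyl carbons. C9 carries a methyl group and a doubly bonded oxygen; C3 carries a doubly bonded oxygen and C6. C6 bears an amino group, a hydroxyl group and one hydrogen, and it is joined to C9 through C3 and N5. The four reacting atoms are C3, N5, C6 and C9. C6-C3 breaks, N5-C9 breaks, the new bond C6-C9 forms, and N5-C3 rises to a double bond. At the saddle point these reacting atoms form a ring of four atoms. In `C[C:9](=O)[C@H:6](N)O` the new bond places C6 on the carbonyl carbon C9, beside the methyl group; in `[NH:5]=[C:3]=O`, isocyanic acid, C3 bears the oxygen and a double bond to N5, which carries one hydrogen. Electronic energies in the gas phase, barriers from the minimum at the reactant end of the path; both levels on geometries from B3LYP-D3(BJ)/def2-SVP. From B3LYP-D3(BJ)/def2-SVP to ωB97M-V/def2-TZVP this step's barrier goes from 86.7 kcal/mol to 88.3 kcal/mol: by +1.6 kcal/mol. Eight of ten of the 162 steps of its class computed alike show a move between -2.4 kcal/mol and +4.5 kcal/mol, with a median of +2.0 kcal/mol: this step lies inside that span. Here the allowance outweighs the class's median move, +2.0 kcal/mol; take the barrier at B3LYP-D3(BJ)/def2-SVP of a next step computed alike and add the median of its class; the barrier at ωB97M-V/def2-TZVP should lie within 4.4 kcal/mol of that: eight of ten or more of the counted steps lay inside. If nothing is added, this step's barrier at B3LYP-D3(BJ)/def2-SVP is 1.6 kcal/mol off the one at ωB97M-V/def2-TZVP; adding the median gives 88.7 kcal/mol and leaves 0.4 kcal/mol: within the allowance. This step belongs to the 162 steps counted.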